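In `O=[S@:2](c1ccccc1)[O:5][CH2:8][C:6](C(F)(F)F)=[CH2:1]>>O=[S:2](c1ccccc1)([CH2:1][C:6](C(F)(F)F)=[CH2:8])=[O:5]`, one bond has to form, C1-S2, and one has to break, C8-O5. As drawn, from left to right, this step is a [2,3] rearrangement of an allyl sulfinate to an allyl sulfone. The reactant `[CH2:1]=[C:6]([CH2:8][O:5][S@:2](=O)c1ccccc1)C(F)(F)F` carries on S2 a phenyl ring, a doubly bonded oxygen and the singly bonded oxygen O5. O5 links S2 to the methylene carbon C8, and C8 is joined to C6. C6 bears the trifluoromethyl group and holds the double bond to the methylene end C1. In the product `[CH2:8]=[C:6]([CH2:1][S:2](=O)(=[O:5])c1ccccc1)C(F)(F)F`, S2 carries the phenyl ring, two oxygens and C1. The drawing demands three further changes: O5-S2 rises to a double bond, C6-C8 rises to a double bond, and C1-C6 drops to a single bond. The trifluoromethyl group stays on C6, and the phenyl ring stays on S2. Five atoms take part in this reorganisation: C1, C6, C8, O5 and S2.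

Several questions are open. Does the path pass through an intermediate, or do all these bonds change along one passage? How long are the forming and breaking bonds at the saddle point? Which of them has come further? How high is the barrier, and where does the step end?

On the form of the path, along the path the bonds change in one stage. At the transition state the reacting atoms form a ring of five atoms, and the optimised structure has 2.45 Å for C1-S2 and 1.96 Å for C8-O5 at the transition state. For comparison, the breaking bond starts from a C8-O5 distance of 1.42 Å at the reactant end of the path, and the forming bond ends with a C1-S2 distance of 1.84 Å at the product end of the path.

Distances alone leave the progress of each bond open, and a second measure is needed. Here, bond orders are Wiberg bond orders in the IAO basis and charges are IAO charges, at B3LYP-D3(BJ)/def2-SVP. The saddle point has a bond order of 0.27 for C1-S2 at the transition state and a bond order of 0.44 for C8-O5. C1-S2 stands at 36% of its change in bond order, and C8-O5 stands at 55% of its change in bond order. Which of the two has come further? At the transition state, C1-S2 is less advanced than C8-O5. The calculation also assigns a synchronicity of 0.79 at the transition state. The other ring bonds appear with a bond order of 1.36 for C6-C8 at the transition state, a bond order of 0.98 for O5-S2 and a bond order of 1.45 for C1-C6.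

Where does this structure lie between reactant and product? The saddle point is central, and on average the two forming and breaking bonds stand at 46% of their change in bond order at the transition state.

What happens to the charges on the pair that stays bonded throughout? The reactant end has O5 with a charge of -0.56 e at the reactant end of the path and S2 with a charge of 1.23 e. The saddle point has O5 with a charge of -0.72 e at the transition state and S2 with a charge of 1.47 e.

The energies remain. Here, unless something else is named, barriers are counted from the minimum at the reactant end of the path and given in electronic energy, in the gas phase, at PBE0-D3(BJ)/def2-SVP//B3LYP-D3(BJ)/def2-SVP. The climb to the saddle point comes out as a 35.9 kcal/mol barrier in electronic energy above the minimum at the reactant end of the path at PBE0-D3(BJ)/def2-SVP//B3LYP-D3(BJ)/def2-SVP in the gas phase. The sulfone at the far end of the path closes the step with a -1.2 kcal/mol reaction energy in electronic energy between the minima at the two ends of the path at PBE0-D3(BJ)/def2-SVP//B3LYP-D3(BJ)/def2-SVP in the gas phase. The def2-SVP basis is too small for the bonds of oxidised sulfur. On the same geometries the more reliable ωB97M-V/def2-TZVP gives this step a reaction energy of -11.5 kcal/mol.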